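How high is the barrier for `O=[C:6]=[C:2](Cl)/[CH:3]=[CH:7]\[CH:8]=[CH2:5]>>O=[C:6]1[CH2:5][CH:8]=[CH:7][CH:3]=[C:2]1Cl`, and how much does that number depend on the level of theory?

Start with the bonds. One bond forms: C6-C5, between the carbon that carries the oxygen and the methylene end of the chain. No bond breaks; every other change is a change of order. Read along the chain from C6 to C5 in the reactant and the drawn bonds alternate: C6-C2 double, C2-C3 single, C3-C7 double, C7-C8 single, C8-C5 double. In the product that pattern has turned over. C2-C3 rises to a double bond, and so does C7-C8. C6-C2 drops to a single bond, C3-C7 drops to a single bond, and C8-C5 drops to a single bond. The chlorine stays on C2 and the oxygen stays on C6. The product ring has six atoms: C6, C5, C8, C7, C3 and C2.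

The step drawn here, read from left to right, is a six-electron ring closure of a dienylketene to a cyclohexa-2,4-dienone.

The saddle point and the minima on both sides were optimised at B3LYP-D3(BJ)/def2-SVP, and every other level in this answer is a single point on those geometries. So two questions are open. How high is the saddle point at the geometry's own level? And what does each of the other levels give for the very same structures?

One convention comes ahead of the numbers: energies are given in electronic energy at B3LYP-D3(BJ)/def2-SVP in the gas phase, unless something else is named, and a barrier is counted from the reactant at its lowest located minimum. For this ring closure the calculation finds a 6.9 kcal/mol barrier in electronic energy above the reactant at its lowest located minimum at B3LYP-D3(BJ)/def2-SVP in the gas phase.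

Now the other levels, taken one name after another. The row opens with an 8.5 kcal/mol barrier in electronic energy above the reactant at its lowest located minimum at B3LYP/def2-SVP//B3LYP-D3(BJ)/def2-SVP in the gas phase. Next stands a 6.7 kcal/mol barrier in electronic energy above the reactant at its lowest located minimum at PBE0-D3(BJ)/def2-TZVP//B3LYP-D3(BJ)/def2-SVP in the gas phase. The third entry is a 9.0 kcal/mol barrier in electronic energy above the reactant at its lowest located minimum at ωB97X-D/def2-SVP//B3LYP-D3(BJ)/def2-SVP in the gas phase. The row closes with a 9.3 kcal/mol barrier in electronic energy above the reactant at its lowest located minimum at ωB97M-V/def2-TZVP//B3LYP-D3(BJ)/def2-SVP in the gas phase.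

What about the two ends of the step, the open chain and the finished ring? Between them the geometry's own level has a -33.4 kcal/mol reaction energy in electronic energy between the separate, relaxed molecules of the two sides at B3LYP-D3(BJ)/def2-SVP in the gas phase. In the same order of names, the row opens with a -32.0 kcal/mol reaction energy in electronic energy between the separate, relaxed molecules of the two sides at B3LYP/def2-SVP//B3LYP-D3(BJ)/def2-SVP in the gas phase. Then comes a -35.8 kcal/mol reaction energy in electronic energy between the separate, relaxed molecules of the two sides at PBE0-D3(BJ)/def2-TZVP//B3LYP-D3(BJ)/def2-SVP in the gas phase. The third entry is a -37.0 kcal/mol reaction energy in electronic energy between the separate, relaxed molecules of the two sides at ωB97X-D/def2-SVP//B3LYP-D3(BJ)/def2-SVP in the gas phase. The closing entry is a -34.4 kcal/mol reaction energy in electronic energy between the separate, relaxed molecules of the two sides at ωB97M-V/def2-TZVP//B3LYP-D3(BJ)/def2-SVP in the gas phase.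

Back to the barrier, and to the distance of each level from the geometry's own. What does the dispersion term do for this saddle point? At B3LYP-D3(BJ)/def2-SVP, in electronic energy, the D3(BJ) dispersion term lowers the barrier, counted from the reactant at its lowest located minimum, by 1.7 kcal/mol. Take the remaining levels in the order used above. For the next one, in electronic energy in the gas phase, the change from B3LYP-D3(BJ)/def2-SVP to PBE0-D3(BJ)/def2-TZVP//B3LYP-D3(BJ)/def2-SVP moves the barrier, counted from the reactant at its lowest located minimum, by 0.1 kcal/mol, which counts as about the same. For the third, in electronic energy in the gas phase, the change from B3LYP-D3(BJ)/def2-SVP to ωB97X-D/def2-SVP//B3LYP-D3(BJ)/def2-SVP raises the barrier, counted from the reactant at its lowest located minimum, by 2.1 kcal/mol. And at the close of the row, in electronic energy in the gas phase, the change from B3LYP-D3(BJ)/def2-SVP to ωB97M-V/def2-TZVP//B3LYP-D3(BJ)/def2-SVP raises the barrier, counted from the reactant at its lowest located minimum, by 2.4 kcal/mol.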